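The problem as it is set: take the step `C=C[C:1](=O)[CH2:9][C:7](C#N)=[O:5]>>C=C[C:1](=O)[O:5][C:7](C#N)=[CH2:9]`. How high is the barrier, and where does the transition state stand between reactant and product? The convention for the answer is this: what follows is electronic energy at B3LYP-D3/TZVP in the gas phase wherever nothing else is named, with each barrier counted from the reactant as the data set optimised it on its own. The RGD1 data set gives the energies, at B3LYP-D3/TZVP; ours, on the set's geometries, are the bond orders and charges, at B3LYP-D3(BJ)/def2-SVP; the set assigned the saddle point to this reaction with a trained classifier, and it reports no path followed from it at a DFT level.

I begin with the structures. The reactant is `C=C[C:1](=O)[CH2:9][C:7](=[O:5])C#N`. A methylene carbon, C9, sits between two carbonyl carbons. One is C1, which also carries the vinyl group. The other is C7, which carries the cyano group and the oxygen O5. The product is `C=C[C:1](=O)[O:5][C:7](=[CH2:9])C#N`. There C1 is bonded to O5, and C9 is a terminal methylene carbon.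

Which bonds change? I commit to four. C1-O5 forms. C1-C9 breaks. C7-C9 rises to a double bond. C7-O5 drops to a single bond. The acyl carbon C1 changes its partner from carbon to oxygen.

What kind of transition state? The reacting atoms are C1, C9, C7 and O5. They make a ring of four atoms. One molecule on each side, nothing added, nothing expelled.

How high should this be? The forecaster reasoned that a carbon bonded partly to two atoms at once in a four-centre arrangement would be costly. It reasoned that the carbon-carbon bond to be broken should be a strong one. The forecaster thought that the cyano group would steady the charge building on C9 and O5, and that it would steady the emerging double bond. It also thought the vinyl carbonyl side would keep C1 electrophilic. The barrier was therefore expected to be high but below that of a purely homolytic cleavage.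

For this case the calculation gives a barrier of 49.8 kcal/mol in electronic energy at B3LYP-D3/TZVP in the gas phase (above the reactant as the data set optimised it on its own). On the barrier: the blind forecast of 41.0 kcal/mol for the barrier in electronic energy at B3LYP-D3/TZVP in the gas phase (above the reactant as the data set optimised it on its own) came out 8.8 kcal/mol too low.

Now the two distances around C1. The forecaster expected the breaking bond to be stretched beyond a normal single bond. It expected the forming bond to be the shorter of the two, since it thought that oxygen is smaller and that the new bond would be more advanced.

The saddle point shows 2.04 Å for C1-O5 and 2.25 Å for C1-C9 at the transition state. On the forming bond: the forecast of 1.95 Å for C1-O5 came out 0.09 Å too short, which counts as a hit. On the breaking bond: the forecast of 2.05 Å for C1-C9 came out 0.20 Å too short.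

How far has each bond changed at the saddle point? I need a scale for that: bond orders are Wiberg bond orders in the IAO basis and charges are IAO charges, at B3LYP-D3(BJ)/def2-SVP on the data set's geometries. The calculation gives a C1-O5 bond order of 0.29 at the transition state and a C1-C9 bond order of 0.30. On each bond's share: C1-O5 stands at 28% of its change in bond order, and C1-C9 stands at 68% of its change in bond order. Comparing the two: at the transition state, C1-O5 is less advanced than C1-C9. The forecaster's guess that the new bond would be more advanced did not hold. The two bonds of the enolate-like unit show a C7-C9 bond order of 1.35 at the transition state and a C7-O5 bond order of 1.42. The charges there show C1 with a charge of 0.47 e, with C9 with a charge of -0.44 e and O5 with a charge of -0.45 e.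

Where does that place the saddle point? For the average, on average the two forming and breaking bonds stand at 48% of their change in bond order. On its position: the transition state is central.

Two energies remain, for the other side. The calculation gives a reaction energy in electronic energy at B3LYP-D3/TZVP in the gas phase (between the molecules of the two sides, each as the data set optimised it on its own) that comes to -0.1 kcal/mol. For the way back it gives a reverse barrier in electronic energy at B3LYP-D3/TZVP in the gas phase (above the product as the data set optimised it on its own) that comes to 49.9 kcal/mol.

Answer: a barrier of 49.8 kcal/mol in electronic energy at B3LYP-D3/TZVP in the gas phase (above the reactant as the data set optimised it on its own); a central transition state.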